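I start with the drawing: `COC(=O)[N-:5][N+:2](C)=[CH2:9].c1cc([C:3]#[CH:7])ccn1>>COC(=O)[N:5]1[N:2](C)[CH2:9][CH:7]=[C:3]1c1ccncc1`. N5 carries the methyl ester group and a formal negative charge. N2 carries a methyl group, a formal positive charge and the methylene end C9. On the other molecule, C3 bears the pyridine ring and C7 bears only a hydrogen. So C9 must reach C7, and N5 must reach C3. C9-C7 forms. N5-C3 forms. C9-N2 drops to a single bond, and C3-C7 drops from a triple to a double bond. The product holds a five-membered ring. The step drawn here, read from left to right, is a 1,3-dipolar cycloaddition of an azomethine imine to an alkyne.

Now I ask how high the climb is. The forecaster reasoned that the ester group would make the dipole a little less reactive and raise the barrier. It reasoned that the pyridine ring on the alkyne would partly compensate by lowering its acceptor orbital. It expected some cost from distorting the alkyne and the dipole. And how far down does the step lead? The forecaster expected the reaction energy to be strongly negative. It reasoned that two pi bonds would be traded for two sigma bonds. It thought that conjugation around the remaining double bond would help. It thought that lost delocalization in the dipole would temper this.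

I need a convention now. Unless something else is named, an energy here is an electronic energy at ωB97M-V/def2-TZVP on geometries from B3LYP-D3(BJ)/def2-SVP in the gas phase, and a barrier is counted from the separated molecules. The calculation finds a barrier in electronic energy above the separated molecules at ωB97M-V/def2-TZVP//B3LYP-D3(BJ)/def2-SVP in the gas phase that comes to 5.6 kcal/mol. The blind forecast of 15.0 kcal/mol for the barrier in electronic energy above the separated molecules at ωB97M-V/def2-TZVP//B3LYP-D3(BJ)/def2-SVP in the gas phase came out 9.4 kcal/mol too high.

That is the bare electronic energy, so I go on kind by kind. Zero-point energy is the vibrational energy a molecule keeps even in its lowest state. With that term I read a barrier in electronic energy with zero-point energy above the separated molecules at ωB97M-V/def2-TZVP//B3LYP-D3(BJ)/def2-SVP in the gas phase that comes to 6.4 kcal/mol. Next I read a barrier in enthalpy above the separated molecules at ωB97M-V/def2-TZVP//B3LYP-D3(BJ)/def2-SVP in the gas phase that comes to 6.1 kcal/mol. Then free energy, harmonic treatment first. The same saddle point stands at a barrier in free energy (harmonic, 1 atm) above the separated molecules at ωB97M-V/def2-TZVP//B3LYP-D3(BJ)/def2-SVP in the gas phase that comes to 19.0 kcal/mol. Going from electronic energy to free energy (harmonic, 1 atm) at B3LYP-D3(BJ)/def2-SVP in the gas phase raises the barrier, counted from the separated molecules, by 13.4 kcal/mol. Now the low modes. Grimme's treatment gives a barrier in free energy (low modes after Grimme, 1 atm) above the separated molecules at ωB97M-V/def2-TZVP//B3LYP-D3(BJ)/def2-SVP in the gas phase that comes to 19.9 kcal/mol. Now the standard state. The harmonic treatment gives a barrier in free energy (harmonic, 1 M) above the separated molecules at ωB97M-V/def2-TZVP//B3LYP-D3(BJ)/def2-SVP in the gas phase that comes to 17.1 kcal/mol. Grimme's treatment gives a barrier in free energy (low modes after Grimme, 1 M) above the separated molecules at ωB97M-V/def2-TZVP//B3LYP-D3(BJ)/def2-SVP in the gas phase that comes to 18.0 kcal/mol.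

Last, where the step leads. The path ends at a reaction energy in electronic energy between the minima at the two ends of the path at ωB97M-V/def2-TZVP//B3LYP-D3(BJ)/def2-SVP in the gas phase that comes to -58.8 kcal/mol. I also note a reaction energy in electronic energy between the minima at the two ends of the path at B3LYP-D3(BJ)/def2-SVP in the gas phase that comes to -57.2 kcal/mol. The two sides show a reaction energy in electronic energy between the separate, relaxed molecules of the two sides at ωB97M-V/def2-TZVP//B3LYP-D3(BJ)/def2-SVP in the gas phase that comes to -66.0 kcal/mol. For the energy of the whole step, the blind forecast of -42.0 kcal/mol for the reaction energy in electronic energy between the separate, relaxed molecules of the two sides at ωB97M-V/def2-TZVP//B3LYP-D3(BJ)/def2-SVP in the gas phase came out 24.0 kcal/mol too high.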